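`[BH3-:1][NH3+:9].C/[N:3]=[CH:7]/CCC#N`

We have four bonds on the board: H9-N3 and H1-C7 have to be made, and H9-N9 and B1-H1 have to be broken, in the reaction `[BH3-:1][NH3+:9].C/[N:3]=[CH:7]/CCC#N>>[BH2:1][NH2:9].C[NH:3][CH2:7]CCC#N`. As drawn, from left to right, this step is a transfer of two hydrogens from an amine borane to an imine.

Let us read the left side slowly. In `[BH3-:1][NH3+:9]`, B1 and N9 are joined to each other, H1 is one of the three hydrogens on B1, and H9 is one of the three hydrogens on N9. The drawing gives B1 a formal negative charge and N9 a formal positive charge. In `C/[N:3]=[CH:7]/CCC#N`, N3 carries a methyl group and a double bond to C7, and C7 carries one hydrogen and a chain of two methylene groups that ends in a cyano group.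

Now the right side. In `[BH2:1][NH2:9]` the formal charges are gone, and B1 and N9 each keep two hydrogens. In `C[NH:3][CH2:7]CCC#N`, N3 has gained H9, C7 has gained H1, and C7-N3 drops to a single bond. The cyano group and the methyl group stay as drawn on both sides of the arrow. So H9 leaves N9 for N3, and H1 leaves B1 for C7: the two hydrogens start on neighbouring atoms and end on neighbouring atoms.

Before we put numbers up, we fix our terms. For the energies here, unless something else is named, barriers are counted from the complex of the two partners and given in electronic energy, in the gas phase, at B3LYP-D3(BJ)/def2-SVP. For the bonds, the charges are IAO charges and the bond orders are of Wiberg's kind, in the IAO basis.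

Where does the transition state lie? 40% of the stretch of the path in which the bonds change lies before the transition state. We keep our eyes on H9 and H1, and on the computed path once 40% of the stretch of the path in which the bonds change lies behind, the electronic energy at B3LYP-D3(BJ)/def2-SVP in the gas phase has come to 19.6 kcal/mol above the complex of the two partners; H9-N3 measures 1.35 Å (bond order 0.39), H1-C7 measures 1.55 Å (0.31), H9-N9 measures 1.24 Å (0.51), B1-H1 measures 1.34 Å (0.62).

How high is that saddle point? The calculation gives a 19.6 kcal/mol barrier above the complex of the two partners, in electronic energy at B3LYP-D3(BJ)/def2-SVP in the gas phase. Beside it we set a 23.6 kcal/mol barrier above the complex of the two partners, in electronic energy at ωB97M-V/def2-TZVP//B3LYP-D3(BJ)/def2-SVP in the gas phase.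

How far have the four bonds come at the saddle point? Early or late is judged here by the bond orders: on average the four forming and breaking bonds have come 35% of their way at the transition state (early under 40%, late over 60%), which makes it early; the place on the way, in per cent of the stretch, is a second measure. Do all four stand level with one another there? At the transition state, H9-N3, H1-C7, H9-N9 and B1-H1 are about equally far along. And along the path, do H9-N3 and H1-C7 change together or one after the other? Along the path H9-N3 and H1-C7 change together. The path has a single stage.

Then we turn to N9 and B1, the atoms that give up H9 and H1, and in the calculation once 73% of the stretch of the path in which the bonds change lies behind, the electronic energy at B3LYP-D3(BJ)/def2-SVP in the gas phase has come to 4.0 kcal/mol below the complex of the two partners; H9-N3 measures 1.02 Å (bond order 0.82), H1-C7 measures 1.14 Å (0.79), H9-N9 measures 1.75 Å (0.09), B1-H1 measures 1.72 Å (0.14). At 73% of that stretch the path is not yet at its end: the energy there lies 13.8 kcal/mol above the minimum at the product end of the path. The computed step carries a reaction energy of -17.8 kcal/mol between the minima at the two ends of the path, in electronic energy at B3LYP-D3(BJ)/def2-SVP in the gas phase.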